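Begin at the reactant end of the path, before any bond has started to change. What stands there, and what is drawn to come of it? The whole reaction, with its reacting atoms labelled, is `[BH3-:9][NH3+:7].C/[N:5]=[CH:1]/C1OCCO1>>[BH2:9][NH2:7].C[NH:5][CH2:1]C1OCCO1`.

The step drawn here, read from left to right, is a transfer of two hydrogens from an amine borane to an imine.

What does the amine borane bring to the step? In `[BH3-:9][NH3+:7]`, boron B9 and nitrogen N7 are joined by a single bond. Each of the two atoms carries three hydrogens and nothing else, and the formal charges are minus on B9 and plus on N7. One hydrogen on each atom takes part in the reaction: H9 on B9 and H7 on N7. The other four stay where they are, two on boron and two on nitrogen.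

What does the imine bring? In `C/[N:5]=[CH:1]/C1OCCO1`, C1 and N5 are joined by a double bond. N5 carries a methyl group and no hydrogen. C1 carries one hydrogen and a dioxolane ring, attached through a ring carbon. That ring has five atoms, three carbons and two oxygens. The ring carbon bonded to C1 stands between the two oxygens and bears one hydrogen of its own, so the atom next to C1 holds two oxygens.

Which bonds change, and between which atoms? H7 passes from nitrogen to nitrogen: H7-N7 breaks and H7-N5 forms. H9 passes from boron to carbon: B9-H9 breaks and H9-C1 forms. Two bonds therefore form and two break, and C1-N5 drops to a single bond. The methyl group and the dioxolane ring take no part in these changes.

What stands at the product end? One product is `[BH2:9][NH2:7]`, in which B9 and N7 each keep two hydrogens and the formal charges are gone. The other is the amine `C[NH:5][CH2:1]C1OCCO1`. Here N5 bears the methyl group, the former H7 and C1, while C1 bears the former H9, its original hydrogen and the dioxolane ring.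

A path leads from the saddle point down to both of these ends. Where on that path does the saddle point lie, and how does this step stand among its like?

At B3LYP-D3(BJ)/def2-SVP in the gas phase: electronic energies, counted from the complex of the two partners; a bond's progress is the share made of its change in Wiberg bond order between the path's two ends. 15.6 kcal/mol is the barrier, -25.0 kcal/mol the reaction energy. The saddle point in numbers: H7-N5 1.37 Å (bond order 0.39), H9-C1 1.49 Å (bond order 0.36), H7-N7 1.23 Å (bond order 0.52) and B9-H9 1.37 Å (bond order 0.57). At the saddle point the four forming and breaking bonds have come 39% of their way on the mean; its class, 36 steps computed alike, has a median of 38%, with eight of ten from 36% to 41%: this step lies inside that span. Cut in two at their median reaction energy, -19.1 kcal/mol, these steps part so: the more downhill half has its saddle points at a median of 38%, the other half at 38%: in this class the two halves do not part clearly; this step is of the more downhill half. Its class beside two others computed alike, in the order of their median reaction energies; each gives that median and the median of how far the bonds have come at the saddle points: an addition of a singlet carbene to an alkyne (a cyclopropene forms), 45 steps: -66.8 kcal/mol, 26%; this step's class, 36 steps: -19.1 kcal/mol, 38%; a loss of dinitrogen from a 2,5-disubstituted tetrazole to a nitrile imine, 74 steps: +20.4 kcal/mol, 68%.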